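`c1ccc(-[c:8]2nc[cH:6][n:5][n:3]2)cc1.C[C:4]#[CH:2]`

The bonds to be made are C8-C2 and C6-C4, and the bonds to be broken are C8-N3 and N5-C6, in the reaction `c1ccc(-[c:8]2nc[cH:6][n:5][n:3]2)cc1.C[C:4]#[CH:2]>>C[c:4]1[cH:6]cn[c:8](-c2ccccc2)[cH:2]1.[N:5]#[N:3]`. As drawn, from left to right, this step is a Diels-Alder reaction of a triazine or pyridazine with an alkyne in which dinitrogen leaves in the same kinetic step. From the saddle point the path followed at this level leads down to the aromatic ring and dinitrogen and passes the bicyclic adduct's geometry without stopping at a minimum. The first reactant, `c1ccc(-[c:8]2nc[cH:6][n:5][n:3]2)cc1`, is a phenyl-substituted triazine, a six-membered ring of three carbon and three nitrogen atoms. N3 and N5 are bonded neighbours in this ring, with N3 attached to C8 and N5 attached to C6. C8 and C6 stand opposite each other; a further nitrogen atom and a carbon atom bearing hydrogen link them on the other side of the ring. C8 carries the phenyl group and C6 carries a hydrogen atom. The second reactant, `[CH:2]#[C:4]C`, is propyne, whose triple bond joins C2, which bears a hydrogen atom, to C4, which bears the methyl group. The new bonds therefore link the phenyl-bearing carbon C8 to the hydrogen-bearing alkyne carbon C2, and the hydrogen-bearing ring carbon C6 to the methyl-bearing alkyne carbon C4. N3 and N5 leave as dinitrogen, `[N:5]#[N:3]`, in which N3-N5 rises to a triple bond. The other product, `C[c:4]1[cH:6]cn[c:8](-c2ccccc2)[cH:2]1`, is a pyridine whose ring nitrogen is attached to C8, with C2 lying between C8 and C4 and the methyl-bearing C4 opposite the ring nitrogen. C2-C4 stands there as a bond of the pyridine ring. Every structure stays as optimised in the gas phase; a solvent model changes the energy alone; one level serves throughout, B3LYP-D3(BJ)/def2-SVP, and the energies are electronic; a barrier is counted from the separated molecules. This step has a barrier of 22.5 kcal/mol in a conductor-like polarizable continuum model of acetonitrile and one of 23.8 kcal/mol in the SMD (solvation model based on density) continuum model of acetonitrile; the shift with the change of model is +1.3 kcal/mol. Across the 208 steps counted in this class, the shift of the barrier has +0.9 kcal/mol as its median and +0.4 kcal/mol to +1.4 kcal/mol as the span of eight in ten; this step belongs to those counted and lies within that span. As for a further step of this class, add 0.9 kcal/mol to the value in the conductor-like model of acetonitrile, and the result estimates that step's barrier in the SMD model of acetonitrile, the margin being 0.5 kcal/mol, the span's greatest distance from the median; the margin speaks of the shift alone and leaves open whether either model is right; at 0.5 kcal/mol the margin is over half of the median's 0.9 kcal/mol: the rule says which way the barrier shifts rather than how far. Carried out on this step, the rule gives 22.5 kcal/mol plus 0.9 kcal/mol, that is 23.4 kcal/mol; in the SMD model of acetonitrile the calculation finds 23.8 kcal/mol, a distance of 0.4 kcal/mol, inside the margin; with nothing added the gap would be 1.3 kcal/mol.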